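Begin with the two molecules as drawn, `[H]/[N:1]=[CH:5]\N` and `C[CH2:7][NH:3][NH2:6]`. In the first, C5 is doubly bonded to N1, carries one hydrogen, and bears an amino group; N1 itself holds one hydrogen. In the second, the methylene carbon C7 has a methyl group on one side and N3 on the other; N3 is joined to N6, the terminal nitrogen, and H6 is one of the hydrogens on N6.

What has to happen to reach `C[CH2:7][CH:5](N)[NH2:1]` and `[H]/[N:6]=[N:3]\[H]`? C5-C7 forms and N1-H6 forms. C7-N3 breaks and H6-N6 breaks. C5-N1 drops to a single bond, and N3-N6 rises to a double bond. So the ethyl group passes to C5, H6 passes to N1, and the two nitrogens of the second molecule leave as a separate small molecule. At the saddle point the reacting atoms form a ring of six atoms: N1, C5, C7, N3, N6 and H6.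

A sceptic wants numbers at this point. How high does such a saddle point lie, and from where is that height counted? The convention comes before any value: barriers are counted from the separated molecules; unless something else is named they are given in electronic energy, in the gas phase, at B3LYP-D3(BJ)/def2-SVP. That is also the level at which the saddle point and the minima on both sides were optimised; the other levels are single points on those structures.

How much of a quoted barrier belongs to the level that produced it? For this saddle point the answer needs all three values side by side: with the saddle point and the minima on both sides kept as optimised at B3LYP-D3(BJ)/def2-SVP, the barrier in electronic energy above the separated molecules in the gas phase comes to 71.4 kcal/mol at B3LYP-D3(BJ)/def2-SVP, 83.5 kcal/mol at M06-2X/def2-TZVP and 83.6 kcal/mol at ωB97M-V/def2-TZVP.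

What is the shift against the geometry's own level, taken one level at a time? To start, going from B3LYP-D3(BJ)/def2-SVP to M06-2X/def2-TZVP//B3LYP-D3(BJ)/def2-SVP, in electronic energy in the gas phase, raises the barrier, counted from the separated molecules, by 12.1 kcal/mol. For the remaining level, going from B3LYP-D3(BJ)/def2-SVP to ωB97M-V/def2-TZVP//B3LYP-D3(BJ)/def2-SVP, in electronic energy in the gas phase, raises the barrier, counted from the separated molecules, by 12.2 kcal/mol.

And what of the two sides of the equation, product against reactant? The optimisation level yields a 14.5 kcal/mol reaction energy in electronic energy between the separate, relaxed molecules of the two sides at B3LYP-D3(BJ)/def2-SVP in the gas phase. Next comes a 13.4 kcal/mol reaction energy in electronic energy between the separate, relaxed molecules of the two sides at M06-2X/def2-TZVP//B3LYP-D3(BJ)/def2-SVP in the gas phase. The third calculation returns an 11.8 kcal/mol reaction energy in electronic energy between the separate, relaxed molecules of the two sides at ωB97M-V/def2-TZVP//B3LYP-D3(BJ)/def2-SVP in the gas phase.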